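`CS(=O)(=O)[N:9]=[N+:8]=[N-:4].C1CC[C:5](=[CH2:6])C1>>CS(=O)(=O)[N:9]1[N:8]=[N:4][CH2:6][C:5]12CCCC2`

`C[N:9]=[N+:8]=[N-:4].C1CC[C:5](=[CH2:6])C1>>C[N:9]1[N:8]=[N:4][CH2:6][C:5]12CCCC2`

Each of the two reactions drawn here, read from left to right, is a 1,3-dipolar cycloaddition of an azide to an alkene.

In the methylsulfonyl member and the methyl member alike, the alkene is methylenecyclopentane: a cyclopentane ring whose carbon C5 carries the methylene end C6 through the double bond C5-C6. The azide part is also shared: a chain of three nitrogens, N9, N8 and N4, with a formal plus charge on the middle atom N8 and a formal minus charge on the end atom N4. Two bonds form in each reaction, N9-C5 and N4-C6. Nothing breaks as drawn. C5-C6 drops to a single bond, and N9-N8 drops to a single bond.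

The one group that changes sits directly on N9, an atom of the new bond N9-C5. In the methylsulfonyl member, N9 is bonded to a sulfur that bears two oxygens and a methyl group. In the methyl member, N9 is bonded to the carbon of a methyl group. Each product is a spiro compound: a new five-membered ring of N9, N8, N4, C6 and C5 shares C5 with the cyclopentane ring. That new ring has its double bond between N8 and N4, and N9 still carries the group.

The energies at both levels rest on the geometries optimised at B3LYP-D3(BJ)/def2-SVP; which barrier is the lower is said only for gaps over 1.0 kcal/mol; the kind of energy and the medium stay the same throughout: electronic energy, in the gas phase; the two barriers have the same kind of zero: the separated molecules.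

For the methylsulfonyl member the barrier at B3LYP-D3(BJ)/def2-SVP is 9.0 kcal/mol, for the methyl member it is 15.0 kcal/mol: the methylsulfonyl member has the lower barrier, by 6.0 kcal/mol.

The methylsulfonyl member comes to a barrier of 17.1 kcal/mol at ωB97M-V/def2-TZVP, the methyl member to one of 21.5 kcal/mol, a gap of 4.4 kcal/mol with the methylsulfonyl member as the lower.

From B3LYP-D3(BJ)/def2-SVP to ωB97M-V/def2-TZVP the methylsulfonyl member's barrier moves by +8.1 kcal/mol and the methyl member's by +6.5 kcal/mol; the gap, the methyl member's barrier less the methylsulfonyl member's, goes from +6.0 kcal/mol to +4.4 kcal/mol: a move of 1.6 kcal/mol.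

With 648 pairs of 640 reactions of this class counted, a single barrier moves by a median of 6.3 kcal/mol, the gap of a pair by a median of 0.4 kcal/mol, signs left aside; eight of ten gaps stay within 0.8 kcal/mol; where the gap is called at B3LYP-D3(BJ)/def2-SVP, in 382 pairs, the order holds at ωB97M-V/def2-TZVP in 328, turns in none and is too close to call in 54; this pair is among those counted.

For a further pair of this class, the estimate of the gap at ωB97M-V/def2-TZVP is the gap at B3LYP-D3(BJ)/def2-SVP, to within 0.8 kcal/mol in eight cases of ten; the barriers themselves move at least twice as far: 6.3 kcal/mol in the median against 0.4 kcal/mol; none of these numbers says how accurate either level is.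

With 1.6 kcal/mol, the move of this pair's gap lies beyond the allowance of 0.8 kcal/mol; the methylsulfonyl member has the lower barrier at B3LYP-D3(BJ)/def2-SVP and at ωB97M-V/def2-TZVP alike: the order holds.

How often such an estimate holds was counted on some computed cases of the class; for further cases it may hold less often.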